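I start with the drawing: `Clc1ccc([N:6]=[N+:7]=[N-:2])cc1.C[C:4](C)=[CH:5]CC#N>>C[C:4]1(C)[N:6](c2ccc(Cl)cc2)[N:7]=[N:2][C@H:5]1CC#N`. N6 carries the aryl ring, and a chlorine stands para to the azide on that ring. N7 is the central azide nitrogen, with the formal positive charge. N2 is the terminal one, with the formal negative charge. On the alkene, C4 bears two methyl groups. C5 bears one hydrogen and a methylene carrying the cyano group. I count two bonds to form: N6-C4 and N2-C5. C4-C5 drops to a single bond, and N6-N7 drops to a single bond. The product is a five-membered ring of C4, N6, N7, N2 and C5, with both methyl groups on C4.

As drawn, from left to right, this step is a 1,3-dipolar cycloaddition of an azide to an alkene.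

I take the saddle point and the minima on both sides as optimised at B3LYP-D3(BJ)/def2-SVP. Every other level is a single point on those geometries. Now my questions. How high is the barrier for this one saddle point? What does each level give for it? What does each level give for the reaction energy? How far does each barrier stand from the one at the geometry's own level?

What follows is electronic energy at B3LYP-D3(BJ)/def2-SVP in the gas phase, with each barrier counted from the separated molecules, wherever nothing else is named. The calculation gives a barrier of 11.0 kcal/mol at B3LYP-D3(BJ)/def2-SVP in the gas phase, in electronic energy, above the separated molecules. I turn to the first single point, which has a barrier of 16.3 kcal/mol at M06-2X/6-311+G(d,p)//B3LYP-D3(BJ)/def2-SVP in the gas phase, in electronic energy, above the separated molecules. The second single point has a barrier of 16.9 kcal/mol at ωB97X-D/6-311+G(d,p)//B3LYP-D3(BJ)/def2-SVP in the gas phase, in electronic energy, above the separated molecules.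

Now the other end of the path, with the product set against the two reactants. I note a -27.2 kcal/mol reaction energy at B3LYP-D3(BJ)/def2-SVP in the gas phase, in electronic energy, between the separate, relaxed molecules of the two sides. The first single point yields a -31.4 kcal/mol reaction energy at M06-2X/6-311+G(d,p)//B3LYP-D3(BJ)/def2-SVP in the gas phase, in electronic energy, between the separate, relaxed molecules of the two sides. The second yields a -31.5 kcal/mol reaction energy at ωB97X-D/6-311+G(d,p)//B3LYP-D3(BJ)/def2-SVP in the gas phase, in electronic energy, between the separate, relaxed molecules of the two sides.

I go back to the barriers now and take the shifts one at a time, in the same order.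

With B3LYP-D3(BJ)/def2-SVP as the reference, M06-2X/6-311+G(d,p)//B3LYP-D3(BJ)/def2-SVP gives a barrier, counted from the separated molecules, that is 5.3 kcal/mol higher, in electronic energy in the gas phase. With B3LYP-D3(BJ)/def2-SVP as the reference, ωB97X-D/6-311+G(d,p)//B3LYP-D3(BJ)/def2-SVP gives a barrier, counted from the separated molecules, that is 5.9 kcal/mol higher, in electronic energy in the gas phase.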